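`N#CC[N:1]=[N+:4]=[N-:8].CO/[CH:5]=[CH:9]/C`

We start by drawing the ring of five atoms in which the bonds change: the reacting atoms are N1, N4 and N8 of `N#CC[N:1]=[N+:4]=[N-:8]` and C5 and C9 of `C/[CH:9]=[CH:5]/OC`. Let us label the board with care. N1 carries the cyanomethyl group, N4 is the middle atom of the nitrogen chain and N8 is its terminal atom. On the other molecule, C5 carries the methoxy group and C9 carries the methyl group, with a double bond between them. The chain has two ends and the double bond has two ends, and we can join them in two ways.

Here is the fork. On the methoxy-bearing carbon at terminal nitrogen path, N1-C9 forms and N8-C5 forms, which we write as `N#CC[N:1]=[N+:4]=[N-:8].CO/[CH:5]=[CH:9]/C>>CO[C@H:5]1[N:8]=[N:4][N:1](CC#N)[C@@H:9]1C`, and the product is `CO[C@H:5]1[N:8]=[N:4][N:1](CC#N)[C@@H:9]1C`. On the methoxy-bearing carbon at substituted nitrogen path, the pairing swaps: N1-C5 forms and N8-C9 forms, written `N#CC[N:1]=[N+:4]=[N-:8].CO/[CH:5]=[CH:9]/C>>CO[C@H:5]1[N:1](CC#N)[N:4]=[N:8][C@@H:9]1C`, with `CO[C@@H:5]1[C@@H:9](C)[N:8]=[N:4][N:1]1CC#N` as product. In each of the two, N1-N4 drops to a single bond and C5-C9 drops to a single bond. The starting molecules are the same, and the atoms in the ring are the same; the pairing at the two new bonds is what differs.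

Let us fix our terms for talking about bonds and atoms: by bond order is meant the Wiberg bond order in the IAO basis, by charge the IAO charge, at B3LYP-D3(BJ)/def2-SVP. That leaves us three questions. How far has each new bond come at each transition state? How high is each barrier, counted from one common zero? And what differs between the two transition states, once the heights stand on the board?

We walk the methoxy-bearing carbon at terminal nitrogen path to its saddle point and look at the two new bonds. N1-C9 has made 32% of its change in bond order at the transition state of the methoxy-bearing carbon at terminal nitrogen path, and N8-C5 has made 34% of its change in bond order. Now we do the same on the other path. N1-C5 has made 24% of its change in bond order at the transition state of the methoxy-bearing carbon at substituted nitrogen path, and N8-C9 has made 40% of its change in bond order. Setting these two bonds against each other, at the transition state of the methoxy-bearing carbon at substituted nitrogen path, N1-C5 is less advanced than N8-C9. Along the reaction coordinate, the transition state is early in both paths.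

Now the heights. Barriers are counted from the separated molecules; unless something else is named they are given in electronic energy, in the gas phase, at ωB97M-V/def2-TZVP//B3LYP-D3(BJ)/def2-SVP. Both paths start from the same two molecules, and we put them on one axis: from the methoxy-bearing carbon at terminal nitrogen path to the methoxy-bearing carbon at substituted nitrogen path the barrier in electronic energy above the separated molecules at ωB97M-V/def2-TZVP//B3LYP-D3(BJ)/def2-SVP in the gas phase goes down by 4.4 kcal/mol, from 21.8 kcal/mol to 17.4 kcal/mol. In the calculation, the methoxy-bearing carbon at substituted nitrogen path is favoured over the methoxy-bearing carbon at terminal nitrogen path, of the paths computed. We write a second pair of heights beside the first: the barrier in electronic energy above the separated molecules at B3LYP-D3(BJ)/def2-SVP in the gas phase on the methoxy-bearing carbon at terminal nitrogen path, 14.8 kcal/mol, is higher than that on the methoxy-bearing carbon at substituted nitrogen path, 10.3 kcal/mol.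

Now the products. The reaction energy in electronic energy between the separate, relaxed molecules of the two sides at ωB97M-V/def2-TZVP//B3LYP-D3(BJ)/def2-SVP in the gas phase on the methoxy-bearing carbon at terminal nitrogen path, -34.1 kcal/mol, is higher than that on the methoxy-bearing carbon at substituted nitrogen path, -35.7 kcal/mol.

What do the charges around the ring look like? On the methoxy-bearing carbon at terminal nitrogen path, the transition state has N8 with a charge of -0.19 e at the transition state of the methoxy-bearing carbon at terminal nitrogen path, C5 with a charge of 0.06 e and C9 with a charge of -0.10 e. On the methoxy-bearing carbon at substituted nitrogen path, the transition state has N8 with a charge of -0.17 e at the transition state of the methoxy-bearing carbon at substituted nitrogen path, C5 with a charge of 0.12 e and C9 with a charge of -0.18 e. That leaves N1, the atom carrying the cyanomethyl group. The charge on N1 at the transition state of the methoxy-bearing carbon at substituted nitrogen path, -0.27 e, is more negative than that at the transition state of the methoxy-bearing carbon at terminal nitrogen path, -0.22 e. Does the charge on N1 at the transition state go along with the barrier?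

In this pair the lower barrier in electronic energy above the separated molecules at ωB97M-V/def2-TZVP//B3LYP-D3(BJ)/def2-SVP in the gas phase goes with the more negative charge on N1 at the transition state.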